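What can be read off the drawings? In `[O:6]=[C:5]=[CH:9][C:10](=[O:4])c1c(F)c(F)c(F)c(F)c1F` and `[O:6]=[C:5]=[CH:9][C:10](=[O:4])c1ccc(Br)cc1` the aryl group stands on C10, and that group is the only difference between the two reactions. Both molecules meet the same alkyne, `[CH:1]#[C:7]C`. Two bonds must form: O4-C7 and C5-C1. Neither of them forms at C10 itself, but C10 carries O4, and the changed group therefore sits right next to an atom that gains a bond. In the pentafluorophenyl member, fluorines stand on both ring carbons beside the point of attachment.

What should such a change do to the barrier? From the structures one would expect the pentafluorophenyl group to pull electron density out of the carbonyl and the ketene system much more strongly than the 4-bromophenyl group would, and that pull should make C5 more electrophilic toward C1. The forecaster reasoned that the two ortho fluorines would twist the ring out of the carbonyl plane, and that this twist would also work toward a lower barrier. The forecaster concluded that the pentafluorophenyl member would have the lower barrier and guessed a figure for the gap.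

Energies are given in electronic energy at ωB97M-V/def2-TZVP//B3LYP-D3(BJ)/def2-SVP in the gas phase, unless something else is named, and a barrier is counted from the separated molecules. The direction comes first: the blind forecast that the pentafluorophenyl member would have the lower barrier holds: the barrier in electronic energy above the separated molecules at ωB97M-V/def2-TZVP//B3LYP-D3(BJ)/def2-SVP in the gas phase for the 4-bromophenyl member, 19.6 kcal/mol, is higher than that for the pentafluorophenyl member, 18.2 kcal/mol. And how wide is the gap? The barrier in electronic energy above the separated molecules at ωB97M-V/def2-TZVP//B3LYP-D3(BJ)/def2-SVP in the gas phase of the pentafluorophenyl member lies 1.4 kcal/mol below that of the 4-bromophenyl member. The blind forecast of 1.5 kcal/mol for the gap by which the pentafluorophenyl member would lie below the other, both barriers taken in electronic energy above the separated molecules at ωB97M-V/def2-TZVP//B3LYP-D3(BJ)/def2-SVP in the gas phase, came out 0.1 kcal/mol too large, which counts as a hit.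

A barrier alone leaves the structure of the saddle point open, and what has to be known next is how each transition state is built. By bond order is meant the Wiberg bond order in the IAO basis, by charge the IAO charge, at B3LYP-D3(BJ)/def2-SVP. The changed group stands next to O4. The bond to ask about is O4-C7, set beside C5-C1. Which of the two has come further? C5-C1 is further along than O4-C7 at the transition state of the pentafluorophenyl member, and C5-C1 is further along than O4-C7 at the transition state of the 4-bromophenyl member. Where on the path does the saddle point lie? The transition state is early in both members. What of the progress of the forming bonds, the charges on the four atoms that bond, and the evenness of the change? The two members are about the same in the mean share of their change in bond order that the two forming bonds have made, the charge on O4, the charge on C5, the charge on C7, the charge on C1 and the synchronicity, all at the transition state.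

Where does each step end? The reaction energy in electronic energy between the separate, relaxed molecules of the two sides at ωB97M-V/def2-TZVP//B3LYP-D3(BJ)/def2-SVP in the gas phase for the 4-bromophenyl member, -57.3 kcal/mol, is higher than that for the pentafluorophenyl member, -58.5 kcal/mol. One check remains, the two barriers on the method that supplied the geometries: the barrier in electronic energy above the separated molecules at B3LYP-D3(BJ)/def2-SVP in the gas phase for the pentafluorophenyl member, 10.9 kcal/mol, is lower than that for the 4-bromophenyl member, 12.0 kcal/mol.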